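What could the forecaster see, and what could it not? It saw the structures, the bonds that change and the question asked; it saw no number from the calculation. You start from the same drawing: `c1ccc(N2CCN(CC2)[C@@H]2CC[N:8](C[C@H]2O)CC(C)=C)cc1.Fc1ccc(cc1)[CH2:6][Br:1]>>C=C(C)C[N@+:8]1([CH2:6]c2ccc(F)cc2)CC[C@@H](N2CCN(c3ccccc3)CC2)[C@H](O)C1.[Br-:1]`. The change drawn is a displacement of halide from an alkyl halide by a tertiary amine.

Read the structures before anything else. The substrate is a piperidine with a hydroxyl group and a phenylpiperazine on neighbouring ring carbons. N8 is its ring nitrogen. The fluorobenzyl bromide carries its bromine on the methylene carbon C6. N8-C6 forms and C6-Br1 breaks. In the product N8 bears a positive formal charge and Br1 is a bromide ion.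

What barrier would you guess from that? The forecaster reasoned that two neutral partners give separated charges here, with only the molecule itself to support them. That should cost energy. The forecaster expected the weak carbon-bromine bond and the good leaving group to lower the barrier. It reasoned that the benzylic carbon should let the ring spread the electron deficiency at C6. The amine should be a strong nucleophile too, and the large substrate should help to support the charge. The forecaster judged that the ring and the branched group on N8 should cost some energy at the forming bond. The forecaster weighed these effects and then guessed a figure for the barrier.

And the geometry? The forecaster expected the carbon-bromine bond to be strongly stretched at the saddle point. It reasoned that the forming bond should stay noticeably longer than in the product because the benzylic centre should allow a loose transition state.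

Now you can turn to the calculation. Both geometries and energies were obtained with OrbMol v2 (a neural network potential). In what comes now, numbers mean gas-phase electronic energy, measured from the complex of both partners, except where stated.

What is the barrier? The computation returns a barrier that comes to 31.4 kcal/mol. The blind forecast of 18.0 kcal/mol for the barrier lies 13.4 kcal/mol under the calculated value. The path was traced from one initial conformer.

What does the saddle point look like? The three reacting atoms form an angle N8-C6-Br1 of 153° at the transition state. GFN2-xTB gave charges and Wiberg bond orders. The two changing bonds appear as N8-C6 with a bond order of 0.34 in the transition state and C6-Br1 with a bond order of 0.45.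

Now the distances, one bond at a time. For the forming bond you read an N8-C6 distance of 1.53 Å at the path's product end, and next to it an N8-C6 distance of 2.02 Å in the transition state. The forecast of 2.10 Å for N8-C6 is 0.08 Å longer than the calculated value.

And the bond that breaks? Here you have a C6-Br1 distance of 1.97 Å at the reactant end, and beside it a C6-Br1 distance of 2.60 Å at the saddle. The forecast of 2.55 Å for C6-Br1 is 0.05 Å shorter than the calculated value. The potential mimics ωB97M-V/def2-TZVPD.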